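`COCC[CH:1]=[O+:7][BH3-:9]`

Notes to self. H9-C1 has to form and B9-H9 has to break, and those are the two bonds to keep my eye on in `COCC[CH:1]=[O+:7][BH3-:9]>>COCC[CH2:1][O:7][BH2:9]`.

The step drawn here, read from left to right, is a hydride shift from boron to carbon in the Lewis adduct of a borane and a carbonyl compound.

Reading the left side: B9 holds H9 and two further hydrogens and is bonded to O7, and O7 is double-bonded to C1. O7 carries a formal plus charge and B9 a formal minus charge. C1 has one hydrogen of its own and a two-carbon chain that ends in a methoxy group. That chain carries no label, and no drawn bond in it changes. On the right side C1 holds the former H9 as its second hydrogen, B9 keeps two hydrogens and its link to O7, and neither O7 nor B9 has a formal charge. C1-O7 drops to a single bond. Counting hydrogens: C1 goes from one to two, B9 from three to two. So H9 is the one atom that changes partner, moving between two atoms that are both bonded to O7.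

How the energy runs between the two sides has to come from the calculation along the path. Housekeeping for the numbers: unless something else is named, an energy here is an electronic energy at B3LYP-D3(BJ)/def2-SVP in the gas phase, and a barrier is counted from the minimum at the reactant end of the path. Also, bond orders are Wiberg bond orders in the IAO basis and charges are IAO charges.

With H9 having to cross from B9 to C1, the open points are where the saddle point sits, how high it stands and what the two bonds look like there. One at a time, then. Where does the transition state lie? The transition state lies at 2% of the stretch of the path in which the bonds change.

How high is the climb to that saddle point? The calculation gives a barrier in electronic energy above the minimum at the reactant end of the path at B3LYP-D3(BJ)/def2-SVP in the gas phase that comes to 15.0 kcal/mol. Beside it stands a barrier in electronic energy above the minimum at the reactant end of the path at ωB97M-V/def2-TZVP//B3LYP-D3(BJ)/def2-SVP in the gas phase that comes to 13.4 kcal/mol.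

How much of the change in bond order in H9-C1 and B9-H9 has been made at that point? The two forming and breaking bonds have made 6% of their change in bond order at the transition state, on average: by that measure (under 40% early, over 60% late) it is early; where it lies on the way, in per cent of the stretch, is another measure.

The atoms to watch on the path are H9, C1 and B9. At 2% of the stretch of the path in which the bonds change the electronic energy at B3LYP-D3(BJ)/def2-SVP in the gas phase is 15.0 kcal/mol above the minimum at the reactant end of the path, with H9-C1 at 2.11 Å (bond order 0.06), B9-H9 at 1.24 Å (0.88). Along the path the bonds change in one stage.

Next stop on the path, same two bonds, H9-C1 and B9-H9. At 76% of the stretch of the path in which the bonds change the electronic energy at B3LYP-D3(BJ)/def2-SVP in the gas phase is 11.4 kcal/mol below the minimum at the reactant end of the path, with H9-C1 at 1.14 Å (bond order 0.80), B9-H9 at 1.77 Å (0.11). The point at 76% of that stretch is not the path's end: its energy stands 26.3 kcal/mol above the minimum at the product end of the path. The step shows a reaction energy in electronic energy between the minima at the two ends of the path at B3LYP-D3(BJ)/def2-SVP in the gas phase that comes to -37.7 kcal/mol.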